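Bonds to make, bonds to change: I read them off the step as drawn, `CC(=O)[N-:5]/[N+:9](C)=[N:8]/C.C[C:7]#[C:4]C(F)F>>CC(=O)[N:5]1[N:9](C)[N:8](C)[C:4](C(F)F)=[C:7]1C`. N8-C4 is a new bond. N5-C7 is a new bond. N8-N9 drops to a single bond. C4-C7 is a triple bond on the left and a double bond on the right. I see no bond that breaks outright. As drawn, from left to right, this step is a 1,3-dipolar cycloaddition of an azimine to an alkyne.

Now the atoms around those bonds. On the left, N5 carries the acetyl group and the formal negative charge. N9 carries a methyl group and the formal positive charge. N8 carries the other methyl group. C4 bears the difluoromethyl group, and C7 bears a methyl group. On the right, N5, N9, N8, C4 and C7 make one ring, and the formal charges are gone. At the saddle point the reacting atoms form a ring of five atoms.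

The saddle point and the minima on both sides were optimised at B3LYP-D3(BJ)/def2-SVP. Two further levels, PBE0-D3(BJ)/def2-TZVP and ωB97X-D/def2-SVP, come as single points on those geometries. I take them in that order. How high is the barrier at the geometry's own level? What do the two other levels give? How far does each stand from the geometry's own level?

Barriers are counted from the complex of the two partners; unless something else is named they are given in electronic energy, in the gas phase, at B3LYP-D3(BJ)/def2-SVP. My starting number is a barrier in electronic energy above the complex of the two partners at B3LYP-D3(BJ)/def2-SVP in the gas phase that comes to 15.8 kcal/mol. Next comes a barrier in electronic energy above the complex of the two partners at PBE0-D3(BJ)/def2-TZVP//B3LYP-D3(BJ)/def2-SVP in the gas phase that comes to 15.5 kcal/mol. The third number I write down is a barrier in electronic energy above the complex of the two partners at ωB97X-D/def2-SVP//B3LYP-D3(BJ)/def2-SVP in the gas phase that comes to 18.0 kcal/mol.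

Now the other end of the path. For the closed ring I write down a reaction energy of -47.9 kcal/mol in electronic energy between the minima at the two ends of the path at B3LYP-D3(BJ)/def2-SVP in the gas phase. Next comes a reaction energy of -51.2 kcal/mol in electronic energy between the minima at the two ends of the path at PBE0-D3(BJ)/def2-TZVP//B3LYP-D3(BJ)/def2-SVP in the gas phase. The third entry is a reaction energy of -55.6 kcal/mol in electronic energy between the minima at the two ends of the path at ωB97X-D/def2-SVP//B3LYP-D3(BJ)/def2-SVP in the gas phase.

Now I set each single point against the geometry's own level, barrier by barrier, in the same order. Going from B3LYP-D3(BJ)/def2-SVP to PBE0-D3(BJ)/def2-TZVP//B3LYP-D3(BJ)/def2-SVP, in electronic energy in the gas phase, moves the barrier, counted from the complex of the two partners, by 0.3 kcal/mol, which counts as about the same. Going from B3LYP-D3(BJ)/def2-SVP to ωB97X-D/def2-SVP//B3LYP-D3(BJ)/def2-SVP, in electronic energy in the gas phase, raises the barrier, counted from the complex of the two partners, by 2.1 kcal/mol.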